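The bonds to be made and broken belong to `[BH3-:6][NH3+:3].CCOC(C)(C)[CH:4]=[O:8]>>[BH2:6][NH2:3].CCOC(C)(C)[CH2:4][OH:8]`. H3-O8 and H6-C4 form; H3-N3 and B6-H6 break.

The step drawn here, read from left to right, is a transfer of two hydrogens from an amine borane to a carbonyl group.

Which molecule gives up the two hydrogens? It is the amine borane `[BH3-:6][NH3+:3]`. B6 and N3 are joined by a single bond. B6 carries three hydrogens and a formal negative charge, and N3 carries three hydrogens and a formal positive charge. H6 is one of the three on B6, and H3 is one of the three on N3. Neither atom bears a carbon group.

Which molecule takes them up? It is the aldehyde `CCOC(C)(C)[CH:4]=[O:8]`. C4 is double-bonded to O8 and bears one hydrogen. Its third bond runs to a carbon that carries no hydrogen at all: that neighbour bears two methyl groups and an ethoxy group, joined through the ethoxy oxygen. O8 bears nothing beyond C4.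

Where does each hydrogen end up? H6 moves from boron to carbon, from B6 to C4. H3 moves from nitrogen to oxygen, from N3 to O8. Each of the two atoms of the carbonyl group thus receives one hydrogen, and each of the two atoms of the amine borane gives one up.

What becomes of the carbonyl group? C4-O8 drops to a single bond. The product is the alcohol `CCOC(C)(C)[CH2:4][OH:8]`. C4 now carries two hydrogens, the former H6 and the one it had from the start, and O8 carries the former H3. The neighbouring carbon keeps its two methyl groups and its ethoxy group, none of which takes part in the bond changes as drawn.

What is left of the amine borane? The second product is `[BH2:6][NH2:3]`. B6 keeps two hydrogens and N3 keeps two, the two atoms remain joined, and the drawing shows no formal charge on either of them.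

A bond's progress is the share made of its change in Wiberg bond order from end to end of the path; the energies, electronic, in the gas phase, at B3LYP-D3(BJ)/def2-SVP, count from the complex of the two partners.

The barrier comes to 8.2 kcal/mol, the reaction energy to -17.5 kcal/mol.

The saddle point has H3-O8 at 1.40 Å (bond order 0.26), H6-C4 at 1.42 Å (bond order 0.39), H3-N3 at 1.13 Å (bond order 0.63) and B6-H6 at 1.35 Å (bond order 0.55).

On the mean the four forming and breaking bonds have come 34% of their way at the saddle point; the 235 steps of its class computed alike show a median of 38%, eight of ten between 34% and 40%: this step lies at the lower edge of that span, within a point of its end.

Up to a reaction energy of -17.5 kcal/mol, their median, these steps make up the more downhill half, with saddle points at a median of 36%; the other half at 39%: in this class the bonds have come less far at the saddle points of the more downhill steps; this step is of the more downhill half.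

Three classes computed alike, in the order of their median reaction energies, each with that median and with the median of how far the bonds have come at its saddle points: 263 steps of the kind a 1,3-dipolar cycloaddition of an azomethine ylide to an alkene: -43.1 kcal/mol, 26%; this step's own class, 235 steps: -17.5 kcal/mol, 38%; 60 steps of the kind a loss of carbon dioxide from a 4-alkylidene beta-lactone to an allene: -3.3 kcal/mol, 61%.

In this step's class the bonds have come within 4 points of the class's median in eight of ten or more of the steps: so much to allow for on a next step of the class; less far the more downhill that next step is.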